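Question: what changes in the step `COC[CH2:6][CH2:1][S@@+:4](C)[CH2-:3]>>C[S:4][CH3:3].COC[CH:6]=[CH2:1]`, and what margin belongs on a further step of its class?

Answer: H6-C3 is the new bond on the product side, while H6-C6 and C1-S4 are gone. As drawn, from left to right, this step is an alpha',beta elimination of a free sulfonium ylide over five centres, the ylide carbon taking the beta hydrogen, giving an alkene and a sulfide. On the left stands one molecule, `[CH2-:3][S@+:4](C)[CH2:1][CH2:6]COC`. S4 carries the formal positive charge and three carbon substituents: a methyl group, C3 and C1. C3 is a methylene carbon with the formal negative charge. C1 is a methylene carbon bonded to C6, and C6 is a methylene carbon bearing H6, a second hydrogen and a methoxymethyl group. On the right stand two neutral molecules. Dimethyl sulfide, `C[S:4][CH3:3]`, has S4 bonded to two methyl groups, one of them built on C3 and holding H6. Allyl methyl ether, `[CH2:1]=[CH:6]COC`, is the other, and in it C6-C1 rises to a double bond. C1 is the methylene end of that alkene, and C6 bears one hydrogen and the methoxymethyl group.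

By reaction energy is meant the difference between the separate, relaxed molecules of the two sides; both levels are run on one set of geometries, from B3LYP-D3(BJ)/def2-SVP; the comparison is of electronic energies in the gas phase. This step's reaction energy is -29.4 kcal/mol at B3LYP-D3(BJ)/def2-SVP and -28.8 kcal/mol at ωB97M-V/def2-TZVP: the reaction energy shifts by +0.6 kcal/mol. In this class, with 50 steps counted, the shift has its median at +3.0 kcal/mol; +0.4 kcal/mol to +4.4 kcal/mol holds eight of ten; among those counted, this step lies inside that span. For a further step in this class, the estimate of the reaction energy at ωB97M-V/def2-TZVP is the value at B3LYP-D3(BJ)/def2-SVP plus 3.0 kcal/mol, with a margin of 2.6 kcal/mol, that span's farthest reach from its median; that margin is on the change of level alone. Worked on this step, -29.4 kcal/mol plus 3.0 kcal/mol makes -26.4 kcal/mol; the value computed at ωB97M-V/def2-TZVP is -28.8 kcal/mol, a gap of 2.4 kcal/mol, inside the margin.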